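`O=[N+]([O-])c1cccc([C:7]([CH:4]=[CH2:1])=[N+:9]=[N-:3])c1`

Can you find C1 and N3, the two atoms you have to join, and is there any bond you have to break? Here is the step: `O=[N+]([O-])c1cccc([C:7]([CH:4]=[CH2:1])=[N+:9]=[N-:3])c1>>O=[N+]([O-])c1cccc([C:7]2=[CH:4][CH2:1][N:3]=[N:9]2)c1`.

The step drawn here, read from left to right, is a 1,5-electrocyclisation of a vinyldiazo compound to a 3H-pyrazole.

Take the bonds in turn. C1-N3 forms, and it is the one new bond between atoms that start apart. What breaks? As drawn, no pair of bonded atoms comes apart. C1-C4 and C7-N9 each drop to a single bond, and C4-C7 rises to a double bond.

What do you have on the left? An open-chain diazo compound: C7 carries the diazo unit, with N9 bonded to it and N3 at the end, and also a vinyl group, made of C4 and the methylene end C1. N9 bears a formal positive charge and N3 a formal negative charge. And on the right? A ring of five atoms, C7, C4, C1, N3 and N9, with a double bond between the two nitrogens and neither of them charged. What sits at these atoms? C1 has two hydrogens and C4 has one. N3 and N9 have none. C7 bears the aryl ring, a phenyl ring with a nitro group meta to C7.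

The geometries come from B3LYP-D3(BJ)/def2-SVP and stay the same at both levels; electronic energies in the gas phase are used throughout; each reaction energy is taken between the reactant and the product, each at its lowest located minimum.

The reaction energy of this step is -12.0 kcal/mol at M06-2X/def2-TZVP, -15.6 kcal/mol at ωB97M-V/def2-TZVP; the shift is -3.6 kcal/mol.

In this class, with 97 steps counted, the shift has its median at -3.8 kcal/mol; -4.5 kcal/mol to -3.5 kcal/mol holds eight of ten; this step is among those counted and lies inside that span.

As to a further step of the class, take 3.8 kcal/mol off its reaction energy at M06-2X/def2-TZVP to estimate the one at ωB97M-V/def2-TZVP; the margin is 0.7 kcal/mol, that span's farthest reach from its median; such a margin covers the move from one level to the other and says nothing of the error left at the second.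

Applied to this step, the rule turns -12.0 kcal/mol into -15.8 kcal/mol (less 3.8 kcal/mol); the value computed at ωB97M-V/def2-TZVP is -15.6 kcal/mol; the difference, 0.2 kcal/mol, is inside the margin.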